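Start with what sits on or next to the reacting atoms in `C[C:6](=[CH2:5])[CH:3]=[O:1].C1[CH:7]=[CH:2]1>>C[C:6]1=[CH:3][O:1][C@@H:2]2C[C@@H:7]2[CH2:5]1`: a methyl group and an aldehyde group share one alkene carbon, and the other alkene stands inside a ring. As drawn, from left to right, this step is a hetero-Diels-Alder reaction of a heterodiene with an alkene. In the left-hand molecule, C6 carries the methyl group and no hydrogen, C5 is a methylene end with two hydrogens, and C3 is the aldehyde carbon, with one hydrogen and a double bond to O1. Which atoms make up the heterodiene? They are O1, C3, C6 and C5, in that sequence along the chain, with two double bonds joined through the single bond C6-C3. And the alkene? It is cyclopropene, with C7 and C2 as its two doubly bonded carbons. Each of them bears one hydrogen, and both are tied to the same third carbon, a methylene group that closes the three-membered ring.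

What has to change? At one end of the heterodiene, the new bond C5-C7 forms. At the other end, the new bond O1-C2 forms. Those are the two bonds that form, and nothing breaks. The rest is a change of bond order: C5-C6 drops to a single bond, C3-O1 drops to a single bond, C7-C2 drops to a single bond, and C6-C3 rises to a double bond. What is new in the product? It has a six-membered ring with O1 and a carbon-carbon double bond in it, fused to what is now a cyclopropane. C2 now bears the oxygen, C7 bears the methylene carbon C5, and both are drawn as stereocentres.

On geometries from B3LYP-D3(BJ)/def2-SVP throughout: electronic energies in the gas phase, with barriers from the separated molecules. -7.0 kcal/mol: by so much this step's barrier moves from B3LYP/def2-SVP, 15.4 kcal/mol, to B3LYP-D3(BJ)/def2-SVP, 8.4 kcal/mol. Eight of ten of the 153 steps of its class computed alike show a move between -8.5 kcal/mol and -6.5 kcal/mol, with a median of -7.4 kcal/mol: this step lies inside that span. What to allow for on a next step of this class computed alike: 1.1 kcal/mol around the barrier at B3LYP/def2-SVP with the class's median added, as in eight of ten or more of these steps. On this step itself 15.4 kcal/mol with the median added gives 8.0 kcal/mol, 0.4 kcal/mol from the 8.4 kcal/mol at B3LYP-D3(BJ)/def2-SVP: within that allowance.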